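What does dichlorocarbene do to this alkyne, and how high is the barrier for that step?

Start with the drawing, `[Cl:1][C:3][Cl:2].CC(C)(c1ccc(Br)cc1)[C:5]#[CH:7]>>CC(C)(c1ccc(Br)cc1)[C:5]1=[CH:7][C@:3]1([Cl:1])[Cl:2]`, and take the labelled atoms one at a time. C3 carries two chlorine atoms, Cl1 and Cl2, and no other substituent, which leaves it with two bonds on the left of the arrow. On the alkyne side the triple bond joins C5 and C7. C7 is the terminal carbon and carries one hydrogen. C5 carries a quaternary carbon, and that carbon holds two methyl groups and a benzene ring with a bromine atom para to the attachment point. So one end of the triple bond bears a hydrogen and the other end bears a carbon with no hydrogen on it.

Now read the right side of the arrow. C3 is bonded to C5 and to C7, and these three carbons make a three-membered ring, a cyclopropene. C3-C7 forms and C3-C5 forms, two new bonds, both at C3. C7-C5 drops to a double bond, and that double bond lies inside the ring. Cl1 and Cl2 remain on C3, which becomes a ring carbon with four bonds. C7 keeps its hydrogen, and C5 keeps the quaternary carbon, whose methyl groups and brominated ring are the same on both sides of the arrow. No atom leaves: every atom of the two partners ends up in the one product.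

So this step is an addition of one carbon across a triple bond. Between the partners and that product lies a saddle point on the energy surface, and the question now is how high it stands.

Each number in a solvent rests on single points at the gas-phase geometries, in electronic energy at B3LYP-D3(BJ)/def2-SVP, and is set against the gas phase; the barrier is counted from the complex of the two partners; up to 0.5 kcal/mol counts as about the same. For this addition of C3 across C5 and C7, the calculation gives a barrier of 3.6 kcal/mol in the gas phase. In acetonitrile the conductor-like model lowers the barrier by 0.1 kcal/mol and SMD lowers it by 0.8 kcal/mol: the first counts as about the same as in the gas phase. In toluene the conductor-like model leaves the barrier unchanged to the tenth of a kcal/mol and SMD lowers it by 0.8 kcal/mol: the first counts as about the same as in the gas phase. Acetonitrile and toluene leave the barrier about where the other does, 0.1 kcal/mol apart, both in the conductor-like model. Charges are IAO charges. The labelled atoms are C3 with its Cl1 and Cl2 and the two alkyne carbons C5 and C7, and at them C3-C7 forms, C3-C5 forms and C7-C5 drops to a double bond. At the transition state the labelled atoms bear 0.19 e less charge, signs aside, than at the reactant end of the path. In every 100 steps computed alike whose labelled atoms bear over 0.10 e less charge, signs aside, at the transition state, acetonitrile in the conductor-like model lowers the barrier in 31, raises it in 34 and leaves it about the same in 35: this step belongs to the 35 with about the same barrier; in SMD acetonitrile lowers this step's barrier.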